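Notes to self on the three ways `[CH3:3][C:10]#[C:11][CH2:9][CH2:8][OH:1]` can fall apart. Reading the drawn structure: `C[C:10]#[C:11][CH2:9][CH2:8][OH:1]` has a hydroxyl group, O1-H1, on the methylene carbon C8. C8 is bonded to a second methylene, C9, and C9 sits on the alkyne carbon C11. The other alkyne carbon, C10, carries a methyl group. In the labelling of channel 2 that methyl carbon is C3, and the hydrogens in play are H3 on C3 and H9 on C9.

The fork. Channel 1 is `C[C:10]#[C:11][CH2:9][CH2:8][OH:1]>>C[C:10]1=[CH:11][CH2:9]1.[O:1]=[CH2:8]`: C11-H1 forms, C10-C9 forms, O1-H1 breaks and C9-C8 breaks, giving a three-membered ring next to formaldehyde. Channel 3 is `C[C:10]#[C:11][CH2:9][CH2:8][OH:1]>>C[CH:10]=[C:11]=[CH2:9].[O:1]=[CH2:8]`: C10-H1 forms, O1-H1 breaks and C9-C8 breaks, and the hydrocarbon drawn is an allene. Channel 2 is `OC[CH2:9][C:11]#[C:10][CH3:3]>>OC[CH:9]=[C:11]=[C:10]=[CH2:3].[H][H]`: H3-H9 forms, C3-H3 breaks and C9-H9 breaks, and the hydroxyl group is untouched. In each channel the reacting atoms form a ring of six atoms at the transition state.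

What would one say from the structures alone? The forecaster reasoned that in channel 3 every bond given up would be compensated by one made nearby, and that its products would be unstrained. The forecaster expected that channel 3 would have the smallest barrier. For channel 1 the forecaster argued that the angle strain of the small ring should be built up at the saddle point. It also expected the hydrogen shift and the ring closure to be forced into an awkward arrangement. For channel 2 the forecaster thought that giving up two bonds to hydrogen with no help from the hydroxyl group would be the most demanding change, and it expected a tight saddle point there.

Conventions for the energies: the level is ωB97X-D3/def2-TZVP in the gas phase and the energies are given in electronic energy, unless something else is named; a barrier is counted from the reactant as the data set optimised it. The energies at ωB97X-D3/def2-TZVP are those of the data set of Grambow, Pattanaik and Green; the set checked for each saddle point that the motion of the imaginary mode fits the bonds that change and reports no path followed down from any of them; bond orders, charges and any energy named at B3LYP-D3(BJ)/def2-SVP are ours, on the data set's geometries. On the ranking of the three barriers: the blind forecast that the barriers would rise in the order channel 3, channel 1 and channel 2 holds: in rising order of the barrier in electronic energy at ωB97X-D3/def2-TZVP in the gas phase (above the reactant as the data set optimised it): channel 3, 48.9 kcal/mol; channel 1, 81.5 kcal/mol; channel 2, 92.4 kcal/mol.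

For the verdict, channel 3 has the smallest barrier of the channels told here, and the barrier in electronic energy at ωB97X-D3/def2-TZVP in the gas phase (above the reactant as the data set optimised it) of channel 3 lies 32.6 kcal/mol below that of channel 1. The other gap: the barrier in electronic energy at ωB97X-D3/def2-TZVP in the gas phase (above the reactant as the data set optimised it) of channel 3 lies 43.5 kcal/mol below that of channel 2. The reaction energies come out in rising order of the reaction energy in electronic energy at ωB97X-D3/def2-TZVP in the gas phase (between the two sides as the data set optimised them): channel 3, 19.1 kcal/mol; channel 1, 36.2 kcal/mol; channel 2, 49.5 kcal/mol.

Now what sets the saddle points apart. A word on the measure: the bond orders are of Wiberg's kind, in the IAO basis, at B3LYP-D3(BJ)/def2-SVP on the data set's geometries. In channel 3, C10-H1 stands at 54% of its change in bond order at the transition state of channel 3, O1-H1 stands at 61% of its change in bond order, and C9-C8 stands at 54% of its change in bond order. The calculation finds that at the transition state of channel 3, C10-H1 and C9-C8 are about equally far along, and the transition state of channel 3 is central.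

Channel 1 splits into two pairs of bonds. For the hydrogen shift, O1-H1 stands at 78% of its change in bond order at the transition state of channel 1, and C11-H1 stands at 77% of its change in bond order. For the carbon skeleton, C9-C8 stands at 41% of its change in bond order, and C10-C9 stands at 42% of its change in bond order. Setting the pairs side by side, C11-H1 is further along than C10-C9 at the transition state of channel 1, and at the transition state of channel 1, C9-C8 is less advanced than O1-H1. Overall the transition state of channel 1 is central.

In channel 2, C3-H3 stands at 64% of its change in bond order at the transition state of channel 2, C9-H9 stands at 64% of its change in bond order, and H3-H9 stands at 58% of its change in bond order. Here the transition state of channel 2 is late.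

One number per channel for how evenly the bonds change, in rising order of the synchronicity at the transition state: channel 1, 0.80; channel 3, 0.96, and channel 2, 0.97, about the same.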